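We start with what hangs on the reacting atoms in `Br[C:5]([CH:8]=[CH2:1])=[CH2:6].CC(C)OC[CH:9]=[O:2]>>CC(C)OC[C@H:9]1[CH2:1][CH:8]=[C:5](Br)[CH2:6][O:2]1`. Bromine sits on C5, which is joined to C8 and to the methylene end C6. C1 is the other methylene end, joined to C8. C9 is the aldehyde carbon, O2 is its oxygen, and C9 carries a methylene group bearing the isopropoxy group. The step drawn here, read from left to right, is a hetero-Diels-Alder reaction of a diene with a heterodienophile. C1-C9 forms and C6-O2 forms. C8-C5 rises to a double bond, C1-C8 drops to a single bond, C5-C6 drops to a single bond, and C9-O2 drops to a single bond. The ring of the product has six members.

What would we guess from this alone? The forecaster reasoned that a carbonyl should be a weak dienophile. It thought the diene would lack help from donor groups at its termini. The bromine on C5 should only mildly perturb the diene. The forecaster judged that the alkoxymethyl group would leave the carbonyl not especially activated. The forecaster concluded that the barrier should be that of an uncatalysed thermal addition of a carbonyl to a diene. The forecaster reasoned that converting a carbonyl double bond into a carbon-oxygen single bond should pay less than converting an alkene double bond. It still expected a clearly downhill step on the electronic surface.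

To fix our bearings, unless the sentence names something else, read every energy as electronic energy at ωB97M-V/def2-TZVP on geometries from B3LYP-D3(BJ)/def2-SVP in the gas phase and every barrier as measured from the separated molecules. The calculation finds a 23.0 kcal/mol barrier at ωB97M-V/def2-TZVP//B3LYP-D3(BJ)/def2-SVP in the gas phase, in electronic energy, above the separated molecules. The blind forecast of 26.0 kcal/mol for the barrier in electronic energy above the separated molecules at ωB97M-V/def2-TZVP//B3LYP-D3(BJ)/def2-SVP in the gas phase lies 3.0 kcal/mol over the calculated value.

Now we walk through the kinds of energy for this same saddle point. The first refinement brings a 25.3 kcal/mol barrier at ωB97M-V/def2-TZVP//B3LYP-D3(BJ)/def2-SVP in the gas phase, in electronic energy with zero-point energy, above the separated molecules. Next comes a 24.3 kcal/mol barrier at ωB97M-V/def2-TZVP//B3LYP-D3(BJ)/def2-SVP in the gas phase, in enthalpy, above the separated molecules. The next entry on our board is a 39.0 kcal/mol barrier at ωB97M-V/def2-TZVP//B3LYP-D3(BJ)/def2-SVP in the gas phase, in free energy (harmonic, 1 atm), above the separated molecules. Treating the low modes separately brings a 39.7 kcal/mol barrier at ωB97M-V/def2-TZVP//B3LYP-D3(BJ)/def2-SVP in the gas phase, in free energy (low modes after Grimme, 1 atm), above the separated molecules. The standard state of a dissolved species is the reference concentration at which its free energy is quoted. On that footing we write a 37.1 kcal/mol barrier at ωB97M-V/def2-TZVP//B3LYP-D3(BJ)/def2-SVP in the gas phase, in free energy (harmonic, 1 M), above the separated molecules. Beside it goes a 37.8 kcal/mol barrier at ωB97M-V/def2-TZVP//B3LYP-D3(BJ)/def2-SVP in the gas phase, in free energy (low modes after Grimme, 1 M), above the separated molecules.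

Where does the count begin? The separated molecules are one zero, and the minimum where the two partners lie together is another. Counted from the complex of the two partners the barrier in electronic energy at B3LYP-D3(BJ)/def2-SVP in the gas phase is 6.1 kcal/mol higher than counted from the separated molecules. The depth of the complex is no sharp number here: in a double-zeta basis close partners borrow each other's basis functions, and that lowers both the complex and the transition state by a few kcal/mol against the separated molecules. Returning to that minimum, we find a 27.2 kcal/mol barrier at ωB97M-V/def2-TZVP//B3LYP-D3(BJ)/def2-SVP in the gas phase, in electronic energy, above the complex of the two partners. The same minimum also gives us a 30.6 kcal/mol barrier at ωB97M-V/def2-TZVP//B3LYP-D3(BJ)/def2-SVP in the gas phase, in free energy (low modes after Grimme, 1 atm), above the complex of the two partners.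

Where does the step lead? The path shows a reaction energy of -24.8 kcal/mol at ωB97M-V/def2-TZVP//B3LYP-D3(BJ)/def2-SVP in the gas phase, in electronic energy, between the minima at the two ends of the path. We also note a reaction energy of -23.2 kcal/mol at B3LYP-D3(BJ)/def2-SVP in the gas phase, in electronic energy, between the minima at the two ends of the path. The step delivers a reaction energy of -30.1 kcal/mol at ωB97M-V/def2-TZVP//B3LYP-D3(BJ)/def2-SVP in the gas phase, in electronic energy, between the separate, relaxed molecules of the two sides. The blind forecast of -19.0 kcal/mol for the reaction energy in electronic energy between the separate, relaxed molecules of the two sides at ωB97M-V/def2-TZVP//B3LYP-D3(BJ)/def2-SVP in the gas phase lies 11.1 kcal/mol over the calculated value.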